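In `Fc1ccccc1[C:3]([CH:1]=[C:10]=[O:5])=[O:7]` a fluorophenyl ring sits on C3, the carbon that carries O7, and C1, which bears one hydrogen, links C3 to C10, the ketene carbon that carries O5. In `CO[C:4]#[CH:9]` a methoxy group sits on C4 and a hydrogen on C9, the two ends of the triple bond. The drawn product is `CO[c:4]1[o:7][c:3](-c2ccccc2F)[cH:1][c:10](=[O:5])[cH:9]1`.

What has to happen to get there? O7 must bond to C4 and C10 must bond to C9, so two new bonds form, O7-C4 and C10-C9. The ring of the drawn product holds six atoms: O7, C3, C1, C10, C9 and C4.

As drawn, from left to right, this step is a [4+2] cycloaddition of an alpha-oxoketene with an alkyne to a 4H-pyran-4-one.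

A sceptic asks next where the structures of the path come from. The saddle point and the minima on both sides were optimised at B3LYP-D3(BJ)/def2-SVP in the gas phase, and every other level here is a single point on those geometries. Three questions are open. How high is the barrier at the level of the geometries? What does each other level give for this one saddle point? How far does each of those numbers stand from the first?

Unless something else is named, an energy here is an electronic energy at B3LYP-D3(BJ)/def2-SVP in the gas phase, and a barrier is counted from the separated molecules.

How high, then, is the saddle point? The calculation arrives at a barrier in electronic energy above the separated molecules at B3LYP-D3(BJ)/def2-SVP in the gas phase that comes to 3.8 kcal/mol. What do the single points say? They start with a barrier in electronic energy above the separated molecules at B3LYP/6-31G(d)//B3LYP-D3(BJ)/def2-SVP in the gas phase that comes to 7.9 kcal/mol. Adding the dispersion term to that level gives a barrier in electronic energy above the separated molecules at B3LYP-D3(BJ)/6-31G(d)//B3LYP-D3(BJ)/def2-SVP in the gas phase that comes to 2.4 kcal/mol. Changing the basis set once again brings a barrier in electronic energy above the separated molecules at B3LYP-D3(BJ)/def2-TZVP//B3LYP-D3(BJ)/def2-SVP in the gas phase that comes to 6.7 kcal/mol. Another functional, on the basis set of the geometries, yields a barrier in electronic energy above the separated molecules at PBE0-D3(BJ)/def2-SVP//B3LYP-D3(BJ)/def2-SVP in the gas phase that comes to 3.5 kcal/mol.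

What about the whole step, product against reactants? The level of the geometries has a reaction energy of -74.9 kcal/mol in electronic energy between the separate, relaxed molecules of the two sides at B3LYP-D3(BJ)/def2-SVP in the gas phase. Next in the same order of levels stand a reaction energy of -70.2 kcal/mol in electronic energy between the separate, relaxed molecules of the two sides at B3LYP/6-31G(d)//B3LYP-D3(BJ)/def2-SVP in the gas phase and a reaction energy of -76.2 kcal/mol in electronic energy between the separate, relaxed molecules of the two sides at B3LYP-D3(BJ)/6-31G(d)//B3LYP-D3(BJ)/def2-SVP in the gas phase. The remaining two levels give a reaction energy of -67.9 kcal/mol in electronic energy between the separate, relaxed molecules of the two sides at B3LYP-D3(BJ)/def2-TZVP//B3LYP-D3(BJ)/def2-SVP in the gas phase and a reaction energy of -82.7 kcal/mol in electronic energy between the separate, relaxed molecules of the two sides at PBE0-D3(BJ)/def2-SVP//B3LYP-D3(BJ)/def2-SVP in the gas phase.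

That leaves the last question, taken level by level in the order of the barriers. Going from B3LYP-D3(BJ)/def2-SVP to B3LYP/6-31G(d)//B3LYP-D3(BJ)/def2-SVP, in electronic energy in the gas phase, raises the barrier, counted from the separated molecules, by 4.1 kcal/mol. Next, going from B3LYP-D3(BJ)/def2-SVP to B3LYP-D3(BJ)/6-31G(d)//B3LYP-D3(BJ)/def2-SVP, in electronic energy in the gas phase, lowers the barrier, counted from the separated molecules, by 1.4 kcal/mol. For the basis set after that, going from B3LYP-D3(BJ)/def2-SVP to B3LYP-D3(BJ)/def2-TZVP//B3LYP-D3(BJ)/def2-SVP, in electronic energy in the gas phase, raises the barrier, counted from the separated molecules, by 2.9 kcal/mol. Finally, for the other functional, going from B3LYP-D3(BJ)/def2-SVP to PBE0-D3(BJ)/def2-SVP//B3LYP-D3(BJ)/def2-SVP, in electronic energy in the gas phase, moves the barrier, counted from the separated molecules, by 0.3 kcal/mol, which counts as about the same.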